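Boron in the reactant `CC(=O)CB(C(C)C)C(C)C` bears two isopropyl groups and a methylene group, and that methylene group is joined to a carbonyl carbon that also bears a methyl group. With labels on the reacting atoms, the reaction as drawn is `CC(C)[B:3](C(C)C)[CH2:5][C:8](C)=[O:7]>>CC(C)[B:3](C(C)C)[O:7][C:8](C)=[CH2:5]`. As drawn, from left to right, this step is a 1,3-shift of boron from carbon to oxygen in an alpha-boryl ketone.

B3 has three neighbours: the central carbon of each isopropyl group, and C5. As drawn, it has no fourth substituent and no formal charge. C5 bears two hydrogens and stands between B3 and C8. C8 has three neighbours: C5, the carbon of its methyl group, and O7, to which it is joined by a double bond. O7 is bonded to C8 alone and carries no formal charge. The four reacting atoms therefore form an open chain, with boron at one end and oxygen at the other, and boron and oxygen are not bonded to each other in the reactant.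

Four bonds change in this step. The new B3-O7 bond forms, and the B3-C5 bond breaks. The C5-C8 bond rises to a double bond, while the C8-O7 bond drops to a single bond. New in the product `[CH2:5]=[C:8](C)[O:7][B:3](C(C)C)C(C)C` are the bond from boron to oxygen and the double bond between the two carbons: B3 now bears O7 beside its two isopropyl groups, O7 links B3 and C8, and C5 is a methylene end. Its two hydrogens, the methyl group on C8 and both isopropyl groups remain where they stood in the reactant, and reactant and product are isomers.

Counted from the reactant at its lowest located minimum: electronic energies, gas phase, geometries from B3LYP-D3(BJ)/def2-SVP throughout. This step's barrier is 8.9 kcal/mol at B3LYP/def2-SVP and 9.0 kcal/mol at B3LYP-D3(BJ)/def2-SVP: it moves by +0.1 kcal/mol. The 41 steps of its class computed alike show +0.9 kcal/mol in the median for that change, eight of ten between +0.1 kcal/mol and +1.4 kcal/mol: this step lies at the lower edge of that span. A next step of this class computed alike: its barrier at B3LYP/def2-SVP plus the class's median, give or take 0.8 kcal/mol, is what to expect at B3LYP-D3(BJ)/def2-SVP: it held in eight of ten or more of these steps. On this step itself 8.9 kcal/mol with the median added gives 9.8 kcal/mol, 0.8 kcal/mol from the 9.0 kcal/mol at B3LYP-D3(BJ)/def2-SVP: within that allowance; without the median added the miss is 0.1 kcal/mol; this step is itself among the 41 steps counted.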